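In `C[N-:3][N+:9]#[C:8]C(F)(F)F.FC(F)(F)Oc1ccc([C:4]#[N:2])cc1>>C[n:3]1[n:9][c:8](C(F)(F)F)[n:2][c:4]1-c1ccc(OC(F)(F)F)cc1`, C8-N2 and N3-C4 have to be made and the triple bonds C8-N9 and N2-C4 become double bonds: how high is the barrier of this step, and where does it stand among steps of its class?

As drawn, from left to right, this step is a 1,3-dipolar cycloaddition of a nitrile imine to a cyano group.

The nitrile imine is `C[N-:3][N+:9]#[C:8]C(F)(F)F`. Its chain starts at N3, which bears a methyl group and the formal negative charge, passes to N9, which bears the formal positive charge, and ends at C8, joined to N9 by the triple bond and carrying a trifluoromethyl group. The partner is `FC(F)(F)Oc1ccc([C:4]#[N:2])cc1`, a benzene ring with the cyano group on one carbon and a trifluoromethoxy group on the carbon opposite. In the cyano group, C4 is bonded to the benzene ring and N2 is the terminal atom, with a lone triple bond to C4. No bond is broken outright in the drawing. Carbon C8 bonds to nitrogen N2, and nitrogen N3 bonds to carbon C4, so each end of the chain joins the atom of the other element in the cyano group. The product, `C[n:3]1[n:9][c:8](C(F)(F)F)[n:2][c:4]1-c1ccc(OC(F)(F)F)cc1`, is a five-membered triazole ring closed by these two new bonds, with the formal charges gone; in it N3 bears the methyl group, C8 the trifluoromethyl group, C4 the aryl ring, and N2 and N9 no substituent.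

Both barriers are electronic energies in the gas phase, counted from the separated molecules, on geometries from B3LYP-D3(BJ)/def2-SVP. The barrier of this step: 4.2 kcal/mol at B3LYP-D3(BJ)/def2-SVP; 8.7 kcal/mol at ωB97M-V/def2-TZVP; the move, +4.5 kcal/mol. The median move among 48 steps of its class computed alike is +3.8 kcal/mol; eight of ten are found in the span from +2.6 kcal/mol to +4.9 kcal/mol: this step lies inside that span. On a next step computed alike the B3LYP-D3(BJ)/def2-SVP barrier and the class's median together estimate the barrier that ωB97M-V/def2-TZVP would give, allowance 1.2 kcal/mol: it held in eight of ten or more of these steps. By themselves this step's two barriers differ by 4.5 kcal/mol; with the median added the sum reads 8.0 kcal/mol and misses by 0.7 kcal/mol: within the allowance. This step is itself among the 48 steps counted.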